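`FC(F)(F)[C:1]#[N+:3][O-:2].C[C:7]1=[CH:9]CCC1=O`

A trifluoromethyl group sits on C1 and a methyl group on C7 in the reaction as drawn: `FC(F)(F)[C:1]#[N+:3][O-:2].C[C:7]1=[CH:9]CCC1=O>>C[C@@:7]12C(=O)CC[C@@H:9]1[C:1](C(F)(F)F)=[N:3][O:2]2`. The step drawn here, read from left to right, is a 1,3-dipolar cycloaddition of a nitrile oxide to an alkene.

What is each molecule? The trifluoromethyl partner is a nitrile oxide, a chain of C1, N3 and O2 with a triple bond C1-N3, a formal positive charge on N3 and a formal negative charge on O2. The other partner is a cyclopentenone, a five-membered ring ketone whose ring double bond joins C7 and C9. C7 is also bonded to the carbonyl carbon. C9 carries one hydrogen and is also bonded to a ring methylene.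

Which bonds change? C1-C9 forms between the nitrile oxide carbon and the hydrogen-bearing alkene carbon, and O2-C7 forms between the nitrile oxide oxygen and the methyl-bearing alkene carbon. C1-N3 drops to a double bond, and C9-C7 drops to a single bond.

What does the product contain? A new five-membered ring of C1, N3, O2, C7 and C9 is fused to the carbocycle. C7 and C9 are the atoms shared by both rings, and each is drawn as a stereocentre. The product carries no formal charges.

Every structure stays as optimised in the gas phase; a solvent model changes the energy alone; every barrier here is an electronic energy at B3LYP-D3(BJ)/def2-SVP; every barrier is taken from the separated molecules. The barrier of this step is 6.2 kcal/mol in the gas phase, 6.6 kcal/mol in a conductor-like polarizable continuum model of acetonitrile; the shift with the change of medium is +0.4 kcal/mol. Looking at all 1,540 counted steps of this class, the barrier shifts by a median of +1.6 kcal/mol, in eight of ten steps by +0.8 kcal/mol to +3.0 kcal/mol; this step is one of the counted; it lies below that span. As for a further step of this class, to get the barrier in the conductor-like model of acetonitrile, add 1.6 kcal/mol to the one in the gas phase, plus or minus 1.4 kcal/mol (so far does the span reach from its median); the margin is on the shift alone, not on how true the continuum model is; the margin of this class is larger than half of its median shift (1.4 kcal/mol against 1.6 kcal/mol): in eight of ten counted steps the barrier shifts the same way, by +0.8 kcal/mol at one end and +3.0 kcal/mol at the other. Taking this step as the case, 6.2 kcal/mol plus 1.6 kcal/mol is 7.8 kcal/mol, beside 6.6 kcal/mol computed in the conductor-like model of acetonitrile, a distance of 1.2 kcal/mol, inside the margin; with nothing added the gap would be 0.4 kcal/mol: on this step the rule does worse than leaving the barrier as it is; a step past the span's end nearer the median may still be inside the margin, which goes by the longer side.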